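I begin with the bonds of `CC(C)O[C@H:3]1[CH:1]=[CH:2][O:8]1>>CC(C)O/[CH:3]=[CH:1]/[CH:2]=[O:8]`. O8-C3 has to break, and it is the one bond lost. No bond forms between atoms that were apart. O8-C2 rises to a double bond. C1-C3 rises to a double bond. C2-C1 drops to a single bond. That is my list, and I will work from it.

The step drawn here, read from left to right, is a four-electron ring opening of a 2H-oxete.

Now the substituents. The reactant is a four-membered ring. Its ring atoms are C3, C1, C2 and O8. C3 carries the isopropoxy group and one hydrogen, and it is the drawn stereocentre. C1 and C2 carry one hydrogen each. So the breaking bond sits on the carbon that holds the ether oxygen. The product is an open chain: the isopropoxy group on C3, then C1, then C2, with O8 as a carbonyl oxygen on C2. The stereocentre is gone there.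

So I have one bond to break and three bond orders to shift. How far does O8-C3 stretch on the way to the saddle point? Do the other three bonds keep pace with it? Which end of the breaking bond takes up charge? Is there an intermediate on the way? How high is the climb, and where does it end?

I start with the breaking bond. The calculation has O8-C3 at 1.51 Å at the reactant end of the path and O8-C3 at 1.98 Å at the transition state.

How far has that bond moved? I need a measure for this: by bond order is meant the Wiberg bond order in the IAO basis, by charge the IAO charge, at B3LYP-D3(BJ)/def2-SVP. The breaking bond shows O8-C3 with a bond order of 0.43 at the transition state. O8-C3 stands at 51% of its change in bond order.

What about the other three bonds on my list? The same structure has O8-C2 with a bond order of 1.35, C1-C3 with a bond order of 1.12 and C2-C1 with a bond order of 1.55.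

Where does that place the structure between reactant and product? The saddle point is central.

Is there a stop along the way? The path runs in one stage.

Next, the charge. I compare the two ends of the breaking bond, each at both points. The oxygen end has O8 with a charge of -0.41 e at the reactant end of the path and O8 with a charge of -0.48 e at the transition state. The carbon end has C3 with a charge of 0.29 e at the reactant end of the path and C3 with a charge of 0.26 e at the transition state.

Now the energy, and I fix its terms: unless something else is named, an energy here is an electronic energy at M06-2X/def2-TZVP on geometries from B3LYP-D3(BJ)/def2-SVP in the gas phase, and a barrier is counted from the reactant at its lowest located minimum.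

What does it cost to reach the saddle point? The calculation gives a barrier in electronic energy above the reactant at its lowest located minimum at M06-2X/def2-TZVP//B3LYP-D3(BJ)/def2-SVP in the gas phase that comes to 14.2 kcal/mol.

And where does the open chain end up? The step closes with a reaction energy of -27.9 kcal/mol in electronic energy between the separate, relaxed molecules of the two sides at M06-2X/def2-TZVP//B3LYP-D3(BJ)/def2-SVP in the gas phase.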